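What changes at this ring when one molecule becomes two, and what does the step come to?

Look at what sits on the reacting atoms in `O=C(c1ccc(-[c:7]2[n:9][s:3][c:2](=O)[o:6]2)s1)C(F)(F)F>>O=C(c1ccc([C:7]#[N+:9][S-:3])s1)C(F)(F)F.O=[C:2]=[O:6]`.

As drawn, from left to right, this step is a loss of carbon dioxide from a 1,3,4-oxathiazol-2-one to a nitrile sulfide.

The left side, `O=C(c1ccc(-[c:7]2[n:9][s:3][c:2](=O)[o:6]2)s1)C(F)(F)F`, is one molecule with two rings joined by a single bond: a thiophene and a five-membered ring of carbon, nitrogen, sulfur, carbon and oxygen. The thiophene bears a trifluoroacetyl group on the other carbon next to its sulfur. The thiophene is the substituent on C7, and C2 carries an exocyclic oxygen as a carbonyl group. The right side holds two molecules. One is the nitrile sulfide `O=C(c1ccc([C:7]#[N+:9][S-:3])s1)C(F)(F)F`, which ends in S3. The other is carbon dioxide, `O=[C:2]=[O:6]`, built from C2, O6 and the exocyclic oxygen. Two bonds break: C7-O6, between the carbon bearing the thiophene and the ring oxygen, and S3-C2, between the ring sulfur and the carbonyl carbon. C2 and O6 are neighbours in the ring, so the two broken bonds flank that pair and cut it out of the ring. No new pair of atoms is joined on the product side. C7-N9 is drawn as a triple bond in the nitrile sulfide, and C2-O6 rises to a double bond in carbon dioxide. The left side carries no formal charge, whereas the nitrile sulfide has a formal positive charge on N9 and a formal negative charge on S3.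

Geometries, harmonic frequencies and energies are all computed at B3LYP-D3(BJ)/def2-SVP in the gas phase; both reaction energies are differences between the separate, relaxed molecules of the two sides, product side less reactant side; throughout this class one molecule becomes two; free energies are for ideal gases at 298.15 K, each species at 1 atm. For this step the calculation gives a reaction energy of 12.9 kcal/mol in electronic energy and of -1.1 kcal/mol in free energy: its correction is -14.0 kcal/mol. One molecule ends as two, so vibration has turned into free motion: the entropy term alone comes to -12.7 kcal/mol; the rest of the correction, -1.3 kcal/mol, is zero-point energy and thermal enthalpy. Over all 8,144 computed steps in which one molecule becomes two, whatever their class, none larger than 24 non-hydrogen atoms, the median of the corrections is -15.1 kcal/mol and four in five fall between -17.1 kcal/mol and -13.3 kcal/mol; without a class to go by, the estimate is the electronic reaction energy less 15.1 kcal/mol, give or take 2.0 kcal/mol. That margin comes from the steps counted, most of which lose a small molecule, and does not hold for every class: many steps that split a molecule take off about 18 kcal/mol. Narrowed to this class (261 counted steps) the median correction is -14.0 kcal/mol and four in five fall between -14.4 kcal/mol and -13.8 kcal/mol; this step lies inside that range. The finer rule puts the reaction energy in free energy of a further step of the class at its electronic reaction energy less 14.0 kcal/mol, margin 0.4 kcal/mol, as far as that range reaches from the median; both margins are on the correction between the two kinds of energy, neither on the level's own error. On this step the coarser rule gives -2.2 kcal/mol against -1.1 kcal/mol computed: 1.1 kcal/mol apart, inside the coarser rule's margin of 2.0 kcal/mol. The class's rule on this step: 12.9 kcal/mol less 14.0 kcal/mol gives -1.1 kcal/mol, which is the computed value to the tenth; of the two the class's rule lands nearer. With the geometries unchanged, a better level, ωB97M-V/def2-TZVP, gives this step an electronic reaction energy of +22.7 kcal/mol. In free energy that makes +8.7 kcal/mol, which is uphill, not downhill.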